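Which groups stand at the reacting atoms? In the six-membered ring of `COC(=O)[c:4]1nc[cH:9][n:2][n:1]1`, a triazine with three ring nitrogens, C4 carries the methyl ester group and lies between N1 and an unlabelled ring nitrogen. C9 carries a hydrogen and is bonded to N2 and to an unlabelled ring carbon. N1 and N2 are bonded to each other and carry no substituent.

What stands on the alkyne? In `c1cncc([C:8]#[CH:3])c1`, C8 and C3 are the two ends of a triple bond. C3 carries a hydrogen. C8 carries a pyridine ring, joined through the carbon next but one to that ring's nitrogen.

What is the step as drawn? Drawn in full, it is `COC(=O)[c:4]1nc[cH:9][n:2][n:1]1.c1cncc([C:8]#[CH:3])c1>>COC(=O)[c:4]1nc[cH:9][cH:3][c:8]1-c1cccnc1.[N:2]#[N:1]`.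

As drawn, from left to right, this step is a Diels-Alder reaction of a triazine or pyridazine with an alkyne in which dinitrogen leaves in the same kinetic step. From the saddle point the path followed at this level leads down to the aromatic ring and dinitrogen and passes the bicyclic adduct's geometry without stopping at a minimum.

Which bonds change? C4-C8 forms and C9-C3 forms, giving one new bond at each end of the alkyne. C4-N1 breaks and N2-C9 breaks, and N1 and N2 leave the ring as dinitrogen, with N1-N2 as its triple bond. C8-C3, the triple bond of the alkyne, ends as a bond of the new ring.

What is new in the product? The new ring is a pyridine with one nitrogen, built from C4, C8, C3, C9 and the unlabelled carbon and nitrogen of the triazine. In it the methyl ester group on C4 stands next to the pyridine ring on C8, and C3 and C9 each carry a hydrogen.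

Geometries from B3LYP-D3(BJ)/def2-SVP; on them electronic energies in the gas phase, barriers from the separated molecules. At B3LYP-D3(BJ)/def2-SVP this step's barrier is 13.3 kcal/mol, at ωB97M-V/def2-TZVP 20.8 kcal/mol: a move by +7.5 kcal/mol. In its class the 296 steps computed alike have a median move of +4.1 kcal/mol; the middle eight tenths reach from +3.0 kcal/mol to +6.4 kcal/mol: this step lies over the upper end of that span. For a next step of this class computed alike, add the class's median to its barrier at B3LYP-D3(BJ)/def2-SVP and allow 2.3 kcal/mol either way for the barrier at ωB97M-V/def2-TZVP: it held in eight of ten or more of these steps. Left as they are, this step's two barriers are 7.5 kcal/mol apart; after the median is added the sum, 17.4 kcal/mol, stands 3.4 kcal/mol away, outside the allowance. This step is itself among the 296 steps counted.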